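The forecaster had before it only the two drawn structures, the list of bonds that change, and the method to be used; it had no geometry, no energy and no bond order. The reactant `[H]/N=C1/C[C:7](=O)[N:3]1/[CH:5]=[N:1]/[H]` is a four-membered ring in which N3 is bonded to the carbonyl carbon C7 and also carries, outside the ring, the carbon C5 with its imine nitrogen N1. The product `[H]/N=C1/C[C:7](=O)[NH:1][CH:5]=[N:3]1` is a six-membered ring that holds both nitrogens. Between the two, N1-C7 forms and C7-N3 breaks, so the acyl carbon passes from one nitrogen of the N3, C5, N1 unit to the other. The reacting atoms N1, C5, N3 and C7 make up a ring of four atoms at the saddle point.

From these drawings the forecaster reasoned that opening the small ring into the roomier one should release much energy. It reasoned that a step with such a driving force would have an early transition state. The new bond was therefore expected to be still long there, and the old bond was expected to be only somewhat stretched. The forecaster thought that the lone pair on N1 would serve as a nucleophile and that N3 would leave readily. Against this the forecaster judged that the four-centre arrangement would be awkward and that C7 would have to pyramidalize. Weighing the two sides, it guessed a barrier of middling height.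

The geometry comes first. For the forming bond, the optimised saddle point has an N1-C7 distance of 1.92 Å at the transition state, to be set beside an N1-C7 distance of 1.40 Å at the product end of the path. On this length, the blind forecast of 1.98 Å for N1-C7 at the transition state came out 0.06 Å too long, which counts as a hit. The breaking bond starts from a C7-N3 distance of 1.43 Å at the reactant end of the path, and the calculation locates a C7-N3 distance of 1.97 Å at the transition state. The forecast of 1.82 Å for C7-N3 came out 0.15 Å too short, which counts as a hit.

The next question is how far the two bonds have come in electronic terms. Throughout, charges are IAO charges and bond orders are Wiberg bond orders in the IAO basis, at B3LYP-D3(BJ)/def2-SVP. The saddle point carries an N1-C7 bond order of 0.42 at the transition state and a C7-N3 bond order of 0.41. In terms of progress, N1-C7 has made 38% of its change in bond order, while C7-N3 has made 60% of its change in bond order. The summary figure is that on average the two forming and breaking bonds stand at 49% of their change in bond order. As to where the saddle point lies along the path, the blind forecast that the transition state would be early does not hold: this is a central transition state.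

There remains the energy. The convention is this: barriers are counted from the minimum at the reactant end of the path; unless something else is named they are given in electronic energy, in the gas phase, at M06-2X/def2-TZVP//B3LYP-D3(BJ)/def2-SVP. The products lie at a reaction energy of -26.4 kcal/mol in electronic energy between the minima at the two ends of the path at M06-2X/def2-TZVP//B3LYP-D3(BJ)/def2-SVP in the gas phase. The climb to the four-membered saddle point comes out as a 49.4 kcal/mol barrier in electronic energy above the minimum at the reactant end of the path at M06-2X/def2-TZVP//B3LYP-D3(BJ)/def2-SVP in the gas phase. Regarding the height, the blind forecast of 27.0 kcal/mol for the barrier in electronic energy above the minimum at the reactant end of the path at M06-2X/def2-TZVP//B3LYP-D3(BJ)/def2-SVP in the gas phase came out 22.4 kcal/mol too low.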